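`C[CH:1]=[N+:8]=[N-:3].NC(=O)[CH:2]=[CH2:6]`

Two bonds have to be made: C1-C6 forms and N3-C2 forms. Nothing breaks outright. I start from the two molecules. One is `C[CH:1]=[N+:8]=[N-:3]`. It has a methyl group on C1, then N8 with a formal positive charge, then the terminal N3 with a formal negative charge. The other is `NC(=O)[CH:2]=[CH2:6]`. It has the primary amide group on C2 and a plain methylene end at C6.

I pair the ends. C1 goes to the methylene carbon C6. N3 goes to C2, the carbon that bears the amide group. That gives `C[C@@H:1]1[N:8]=[N:3][C@H:2](C(N)=O)[CH2:6]1`. I count the ring as drawn: C1, N8, N3, C2, C6. Five members.

Now the bonds that stay but change. C1-N8 drops to a single bond. C6-C2 drops to a single bond. The ring keeps its one double bond between the two nitrogen atoms. C1 and C2 are both stereocentres in the product, each with its own substituent.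

What is open? Where on the path does the transition state lie? How high is it? Where does each new bond reach the middle of its change? Does the path pause anywhere between the two closures?

I need conventions. On the bonds, by bond order is meant the Wiberg bond order in the IAO basis. On the energies, barriers are counted from the complex of the two partners; unless something else is named they are given in electronic energy, in the gas phase, at B3LYP-D3(BJ)/def2-SVP.

I walk from the reactant end. I look at the two gaps, carbon to carbon and nitrogen to carbon. The calculation finds that 24% into the stretch of the path in which the bonds change, the electronic energy at B3LYP-D3(BJ)/def2-SVP in the gas phase stands at 8.8 kcal/mol above the complex of the two partners; C1-C6 is 2.32 Å long (bond order 0.23), N3-C2 is 2.54 Å long (0.13).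

Next question: where is the top? In the calculation, the transition state lies at 34% of the stretch of the path in which the bonds change. Judged by how far the bond changes have come, the transition state is early. The reacting atoms there form a ring of five, with the amide carbonyl group s-cis to the reacting C6-C2 double bond.

How high is that top? The path's own answer is a barrier of 10.0 kcal/mol in electronic energy above the complex of the two partners at B3LYP-D3(BJ)/def2-SVP in the gas phase. A second energy on the same geometry gives a barrier of 11.4 kcal/mol in electronic energy above the complex of the two partners at ωB97M-V/def2-TZVP//B3LYP-D3(BJ)/def2-SVP in the gas phase.

Now the two closures, each taken by itself. For the carbon-carbon bond, C1-C6 reaches half of its change at 41% of the stretch of the path in which the bonds change. For the nitrogen-carbon bond, N3-C2 reaches half of its change at 59% of that stretch.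

Is there a pause on the way? As computed, the path runs in one stage.

I go on to the product end. The thing to look at is again the same pair of contacts, now inside the ring. There, 96% into the stretch of the path in which the bonds change, the electronic energy at B3LYP-D3(BJ)/def2-SVP in the gas phase stands at 24.8 kcal/mol below the complex of the two partners; C1-C6 is 1.56 Å long (bond order 0.96), N3-C2 is 1.68 Å long (0.85).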